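An ylide that wants to discharge itself: that was the forecaster's first thought on seeing `C[CH2:6][CH2:8]/[C:1](O)=[NH+:3]\[C-:7](C)C` beside `C[CH2:6][C:7](C)(C)[NH:3][C:1](O)=[CH2:8]`. The forecaster reasoned that the reactant carries separated charge and that the product releases all of it. It reasoned that the driving force should therefore be very large. From that, the transition state was expected to come before much of the bonding change is complete.

Let me check the drawing for myself. In the reactant N3 bears a positive formal charge and C7 a negative one. C7 carries two methyl groups. C1 carries the hydroxyl group and is double bonded to N3. C8 hangs on C1, and C6 hangs on C8. In the product there is no formal charge at all. C6 now sits on C7, and C8 is a terminal methylene carbon. So the bookkeeping is short. C6-C8 breaks. C7-C6 forms. C1-C8 rises to a double bond, and C1-N3 drops to a single bond. The reacting atoms C6, C8, C1, N3 and C7 make a ring of five atoms at the saddle point. I commit to that and move on.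

Now the barrier, as it was foreseen. The forecaster argued that an alkyl shift should cost something real, because a migrating carbon with no lone pair was thought to bridge poorly between two centres. It reasoned that the ylide character of the reactant would reduce that cost below what a neutral rearrangement would need. The forecaster assumed that the methyl groups on C7 and the hydroxyl group on C1 would roughly offset each other.

Then the geometry. The forecaster pictured the breaking bond as stretched, and it expected the forming bond to remain the longer of the two. It reasoned that the migrating carbon would only be beginning to approach the anionic centre.

That is the forecast. Next I need the saddle point itself. The calculation gives C6-C8 at 2.26 Å and C7-C6 at 2.54 Å at the transition state. Lengths alone do not tell me how much bonding is left, so I want bond orders. A word on terms: by bond order is meant the Wiberg bond order in the IAO basis, by charge the IAO charge, at B3LYP-D3(BJ)/def2-SVP on the data set's geometries. The migrating carbon has a C6-C8 bond order of 0.44 at the transition state and a C7-C6 bond order of 0.39. In the frame the calculation finds a C1-C8 bond order of 1.43 and a C7-N3 bond order of 1.20. On the share of change in each: C6-C8 has made 56% of its change in bond order, and C7-C6 has made 39% of its change in bond order. On the pair: the two forming and breaking bonds have made 47% of their change in bond order on average. For the charges the calculation puts 0.03 e on C7 and -0.31 e on C6.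

Now the energies. The convention comes before any of them: energies are given in electronic energy at B3LYP-D3/TZVP in the gas phase, unless something else is named, and a barrier is counted from the reactant as the data set optimised it on its own. The RGD1 data set reports no path followed from this saddle point at a DFT level; it assigned the saddle point to this reaction with a trained classifier; the energies, at B3LYP-D3/TZVP, are the set's own, and the bond orders and charges are ours, at B3LYP-D3(BJ)/def2-SVP on the set's geometries. The data set lists this step in the opposite direction: the side told here as the reactant is the one that it lists as the product, and the barrier told here is counted from the data set's own energies of the saddle point and of that side.

How high is the climb? The calculation gives a barrier of 45.7 kcal/mol in electronic energy at B3LYP-D3/TZVP in the gas phase (above the reactant as the data set optimised it on its own). What does the step release? It comes with a -36.5 kcal/mol reaction energy in electronic energy at B3LYP-D3/TZVP in the gas phase (between the molecules of the two sides, each as the data set optimised it on its own). For the way back the calculation gives a reverse barrier of 82.2 kcal/mol in electronic energy at B3LYP-D3/TZVP in the gas phase (above the product as the data set optimised it on its own).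

I go through the items one at a time. On the breaking bond: the blind forecast of 2.15 Å for C6-C8 at the transition state is 0.11 Å shorter than the calculated value and counts as a hit. On the forming bond: the forecast of 2.45 Å for C7-C6 is 0.09 Å shorter than the calculated value and counts as a hit. On the place of the saddle point between the two sides: the blind forecast that the transition state would be early does not hold: the transition state is central. On the height: the blind forecast of 20.0 kcal/mol for the barrier in electronic energy at B3LYP-D3/TZVP in the gas phase (above the reactant as the data set optimised it on its own) lies 25.7 kcal/mol under the calculated value.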